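What does exchanging the 3-chlorophenyl group of the aldehyde for a fluoro group do to the barrier and the transition state of its cycloaddition with a methoxyfuran? Both members share the furan `CO[c:2]1[cH:4][cH:5]o[cH:8]1`, with the methoxy group on C2 and the ring oxygen between C5 and C8. The 3-chlorophenyl member pairs it with `Clc1cccc(C[CH:9]=[O:6])c1`, the fluoro member with `FC[CH:9]=[O:6]`. The whole step for the 3-chlorophenyl member is drawn as `CO[c:2]1[cH:4][cH:5]o[cH:8]1.Clc1cccc(C[CH:9]=[O:6])c1>>CO[C:2]1=[CH:4][C@H:5]2O[C@@H:8]1[O:6][C@@H:9]2Cc1cccc(Cl)c1`. Two bonds form, C5-C9 and C8-O6, while C9-O6 drops to a single bond and C4-C2 rises to a double bond. The change sits on neither reacting atom: the 3-chlorophenyl ring or the fluorine stands on the methylene carbon joined to C9, one atom off the new bond C5-C9.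

The forecaster reasoned that the barrier would depend mainly on how electrophilic C9 is. It expected the fluorine to pull density from the carbonyl and make the aldehyde a better acceptor toward the furan. The forecaster thought that the 3-chlorophenyl group would withdraw only weakly at the carbonyl, and that this aldehyde would stay close to an ordinary alkyl aldehyde. The forecaster concluded that the fluoro member would have the lower barrier, and it guessed a size for the gap.

The level is ωB97M-V/def2-TZVP//B3LYP-D3(BJ)/def2-SVP in the gas phase, the energies are given in electronic energy and a barrier is counted from the separated molecules, unless something else is named. The members are compared by their exo transition states, and the endo ones are left out. On the order of the two members in the calculation, the blind forecast that the fluoro member would have the lower barrier holds: the barrier in electronic energy above the separated molecules at ωB97M-V/def2-TZVP//B3LYP-D3(BJ)/def2-SVP in the gas phase for the 3-chlorophenyl member, 24.1 kcal/mol, is higher than that for the fluoro member, 20.9 kcal/mol. As a single difference, the barrier in electronic energy above the separated molecules at ωB97M-V/def2-TZVP//B3LYP-D3(BJ)/def2-SVP in the gas phase of the 3-chlorophenyl member lies 3.2 kcal/mol above that of the fluoro member. The blind forecast of 2.0 kcal/mol for the gap by which the fluoro member would lie below the other, both barriers taken in electronic energy above the separated molecules at ωB97M-V/def2-TZVP//B3LYP-D3(BJ)/def2-SVP in the gas phase, came out 1.2 kcal/mol too small, which counts as a hit.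

How far has each forming bond come at the transition state? Bond orders are Wiberg bond orders in the IAO basis, at B3LYP-D3(BJ)/def2-SVP. At the transition state of the fluoro member, C5-C9 is further along than C8-O6. At the transition state of the 3-chlorophenyl member, C8-O6 is less advanced than C5-C9. Set side by side, the two members are about the same in the mean share of their change in bond order that the two forming bonds have made, the share of its change in bond order that C5-C9 has made, the share of its change in bond order that C8-O6 has made and the synchronicity, all at the transition state. Along the path, the transition state is central in both members.

Where does the step end? It ends in `COC1=C[C@H]2O[C@@H]1O[C@@H]2Cc1cccc(Cl)c1` for the 3-chlorophenyl member and in `COC1=C[C@@H]2O[C@H]1O[C@H]2CF` for the fluoro member. For the whole step, the reaction energy in electronic energy between the separate, relaxed molecules of the two sides at ωB97M-V/def2-TZVP//B3LYP-D3(BJ)/def2-SVP in the gas phase for the fluoro member, -7.5 kcal/mol, is lower than that for the 3-chlorophenyl member, -5.8 kcal/mol. For comparison with the first pair of barriers, the barrier in electronic energy above the separated molecules at B3LYP-D3(BJ)/def2-SVP in the gas phase for the 3-chlorophenyl member, 21.1 kcal/mol, is higher than that for the fluoro member, 18.1 kcal/mol.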